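On the left of `COC[NH2+:4][BH3-:8].[CH2:1]=[O:9]>>COC[NH:4][BH2:8].[CH3:1][OH:9]`, a methoxymethyl group sits on N4, and N4 is bonded directly to the boron atom B8. As drawn, from left to right, this step is a transfer of two hydrogens from an amine borane to a carbonyl group. The amine borane `[BH3-:8][NH2+:4]COC` is a chain: a methyl group on an ether oxygen, a methylene carbon, then N4, then B8. N4 carries two hydrogens, one of them H4, and the formal plus charge of the drawing. B8 carries three hydrogens, one of them H8, and the formal minus charge. These two charges stand on neighbouring atoms, and the molecule as a whole is neutral. The carbonyl partner is formaldehyde, `[CH2:1]=[O:9]`: C1 carries two hydrogens and a double bond to O9. No carbon group stands on C1, and O9 bears no hydrogen. The methyl group and the ether oxygen of the chain lie outside the bonds that change. Two bonds break in this step: H4-N4 on the nitrogen and B8-H8 on the boron. Two bonds form, and they form at opposite ends of the carbonyl group: H8-C1 joins the hydrogen from boron to the carbon, and H4-O9 joins the hydrogen from nitrogen to the oxygen. C1-O9 drops to a single bond. On the right stand `[BH2:8][NH:4]COC` and methanol, `[CH3:1][OH:9]`: N4 now bears one hydrogen, B8 bears two, neither atom carries a formal charge, C1 bears three hydrogens, and O9 bears the former H4. Electronic energies in the gas phase, barriers from the complex of the two partners; both levels on geometries from B3LYP-D3(BJ)/def2-SVP. The barriers here count from the complex to which the two molecules first bind: at B3LYP-D3(BJ)/def2-SVP it lies 12.2 kcal/mol below them, and from them the barrier would read -4.8 kcal/mol, a negative number. Keep basis-set superposition in mind: with a double-zeta basis, partners that sit close use each other's basis functions, so the complex and the saddle point both come out a few kcal/mol too low relative to the separated molecules. 7.4 kcal/mol at B3LYP-D3(BJ)/def2-SVP, 11.7 kcal/mol at ωB97M-V/def2-TZVP: this step's barrier moves by +4.3 kcal/mol between the two. The class's own record, 155 steps computed alike: a median move of +3.4 kcal/mol, eight of ten from +2.4 kcal/mol to +4.3 kcal/mol: this step lies at the upper edge of that span. For a next step of this class computed alike: add the class's median to the barrier at B3LYP-D3(BJ)/def2-SVP and allow for 1.0 kcal/mol: in eight of ten or more of these steps the sum lay that near the barrier at ωB97M-V/def2-TZVP. On this step itself 7.4 kcal/mol with the median added gives 10.8 kcal/mol, 0.9 kcal/mol from the 11.7 kcal/mol at ωB97M-V/def2-TZVP: within that allowance; taken as it is, the barrier at B3LYP-D3(BJ)/def2-SVP misses that at ωB97M-V/def2-TZVP by 4.3 kcal/mol; this step is itself among the 155 steps counted.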